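Let us start with the bonds, class. Take `Br[C:9]#[N+:4][O-:5]` and `COC(=O)[C:1](Cl)=[CH2:3]` and set them beside `COC(=O)[C@:1]1(Cl)[C:9](Br)=[N:4][O:5][CH2:3]1`. Two bonds form: C9-C1 is a new bond, and O5-C3 is a new bond. Nothing is broken outright. C9-N4 is drawn triple in the reactant and double in the product. C1-C3 drops to a single bond. You can read all of this from the drawings alone. Note where the groups stand: C9 carries the bromine, C1 carries the chlorine and the ester group, and C3 is the methylene end of the alkene. The carbon that bears bromine joins the carbon that bears chlorine, and the oxygen joins the methylene end.

What does the saddle point look like? The reacting atoms C9, N4, O5, C3 and C1 form a ring of five atoms there, and the ester carbonyl group is s-cis to the reacting C1-C3 double bond. The geometry of that saddle point, and those of the minima on both sides, were optimised at B3LYP-D3(BJ)/def2-SVP in the gas phase. Every other level you will hear about is a single point on those same geometries.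

Now the questions for today. How high is the barrier of this step? And how does the number differ when another level is named behind it? Before any energy, the convention: what follows is electronic energy at B3LYP-D3(BJ)/def2-SVP in the gas phase wherever nothing else is named, with each barrier counted from the separated molecules.

We go through the shifts, always starting from the level of the geometry. Keep the basis set and leave out the dispersion term: in electronic energy in the gas phase, the change from B3LYP-D3(BJ)/def2-SVP to B3LYP/def2-SVP//B3LYP-D3(BJ)/def2-SVP raises the barrier, counted from the separated molecules, by 8.6 kcal/mol. What if the other basis set comes in as well? Then in electronic energy in the gas phase, the change from B3LYP-D3(BJ)/def2-SVP to B3LYP/6-31G(d)//B3LYP-D3(BJ)/def2-SVP raises the barrier, counted from the separated molecules, by 6.5 kcal/mol. Put the dispersion term back with that basis set, and in electronic energy in the gas phase, the change from B3LYP-D3(BJ)/def2-SVP to B3LYP-D3(BJ)/6-31G(d)//B3LYP-D3(BJ)/def2-SVP lowers the barrier, counted from the separated molecules, by 2.1 kcal/mol. Next you turn to the two remaining levels. For the one with the basis set of the geometry, in electronic energy in the gas phase, the change from B3LYP-D3(BJ)/def2-SVP to PBE0-D3(BJ)/def2-SVP//B3LYP-D3(BJ)/def2-SVP moves the barrier, counted from the separated molecules, by 0.7 kcal/mol, which counts as about the same. For the other one, in electronic energy in the gas phase, the change from B3LYP-D3(BJ)/def2-SVP to PBE0-D3(BJ)/def2-TZVP//B3LYP-D3(BJ)/def2-SVP raises the barrier, counted from the separated molecules, by 2.8 kcal/mol.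

So much for the shifts; what are the barriers themselves? Write them down with the level beside each one: on the geometries optimised at B3LYP-D3(BJ)/def2-SVP, the saddle point's and those of the minima on both sides, the barrier in electronic energy above the separated molecules in the gas phase comes to 5.8 kcal/mol at B3LYP-D3(BJ)/def2-SVP, 12.2 kcal/mol at B3LYP/6-31G(d), 14.4 kcal/mol at B3LYP/def2-SVP, 3.6 kcal/mol at B3LYP-D3(BJ)/6-31G(d), 6.5 kcal/mol at PBE0-D3(BJ)/def2-SVP and 8.6 kcal/mol at PBE0-D3(BJ)/def2-TZVP.

And what of the energy of the reaction as a whole? At the level of the geometry the calculation finds a reaction energy in electronic energy between the separate, relaxed molecules of the two sides at B3LYP-D3(BJ)/def2-SVP in the gas phase that comes to -45.6 kcal/mol.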